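`C[c:5]1[cH:2][cH:3]c(=O)o[cH:9]1.CC(C)(C)[C:6]#[CH:8]>>CC(C)(C)[C:6]1=[CH:8][C@@H:3]2C(=O)O[C@H:9]1[C:5](C)=[CH:2]2`

`C[c:5]1[cH:2][cH:3]c(=O)o[cH:9]1.c1coc([C:6]#[CH:8])n1>>C[C:5]1=[CH:2][C@H:3]2C(=O)O[C@@H:9]1[C:6](c1ncco1)=[CH:8]2`

As drawn, from left to right, either reaction is a Diels-Alder reaction of a 2-pyrone with an alkyne.

What stays the same in both reactions is the pyrone, a six-membered ring lactone with a methyl group on C5. Going round its ring from that carbon, the atoms run C2, C3, the carbonyl carbon, the ring oxygen, C9 and back to C5. The partner in each case is a terminal alkyne, with C8 carrying a hydrogen and C6 carrying the substituent. In the tert-butyl member that substituent is a tert-butyl group, joined through its quaternary carbon. In the oxazol-2-yl member it is an oxazole, a five-membered ring joined through the carbon between its ring nitrogen and ring oxygen. That is the one group that is changed, and it stands directly on C6, an atom that gains a new bond.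

Two bonds form in both reactions: C3-C8 and C9-C6. No bond breaks as drawn. C3-C2 drops to a single bond, C5-C9 drops to a single bond, C2-C5 rises to a double bond, and the C8-C6 triple bond becomes a double bond. Each product is a bridged bicyclic lactone. C3 and C9 are the bridgeheads, linked by three two-atom bridges: the lactone unit, C2 and C5 with their double bond and the methyl group on C5, and C8 and C6 with their double bond and the changed group on C6.

The energies in both media rest on the geometries optimised in the gas phase; the barriers are told in electronic energy, all of them at B3LYP-D3(BJ)/def2-SVP; at 1.0 kcal/mol or less a gap counts as too close to call; the zero of both barriers is the separated molecules.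

In the gas phase the calculation gives 19.7 kcal/mol for the tert-butyl member and 13.8 kcal/mol for the oxazol-2-yl member; the oxazol-2-yl member's is the lower by 5.9 kcal/mol.

For the tert-butyl member the barrier in a conductor-like polarizable continuum model of acetonitrile is 20.6 kcal/mol, for the oxazol-2-yl member it is 16.6 kcal/mol: the two lie 4.0 kcal/mol apart, and the oxazol-2-yl member has the lower barrier.

Going from the gas phase to the conductor-like model of acetonitrile, the barrier of the tert-butyl member moves by +0.9 kcal/mol, that of the oxazol-2-yl member by +2.8 kcal/mol; the gap, the oxazol-2-yl member's barrier less the tert-butyl member's, goes from -5.9 kcal/mol to -4.0 kcal/mol: a move of 1.9 kcal/mol.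

Over 533 counted pairs, made of 315 reactions of this class, by size, the median move is 1.2 kcal/mol for a barrier and 0.5 kcal/mol for a gap, and eight gaps of ten move by 0.9 kcal/mol or less; among the 344 pairs with a called gap in the gas phase the order is the same in the conductor-like model of acetonitrile for 308, the other way round for none and too close to call for 36; this pair is among those counted.

Where a further pair of the class comes in, what the gap is in the gas phase serves as the estimate in the conductor-like model of acetonitrile, and 0.9 kcal/mol is what eight of ten keep within; a single barrier is another matter: its median move, 1.2 kcal/mol, is at least twice the gap's, 0.5 kcal/mol; what is counted is how the change of medium carries through a pair, not the error of the continuum model.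

With 1.9 kcal/mol, the move of this pair's gap lies beyond the 0.9 kcal/mol that eight of ten keep; the order of the two holds, with the oxazol-2-yl member the lower in the gas phase as in the conductor-like model of acetonitrile.

How often such an estimate holds was counted on some computed cases of the class; for further cases it may hold less often.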